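We begin at the reactant end of the path, where each bond stands as drawn on the left: `C[N-:5][N+:9]#[C:7]C(F)(F)F.O=C(C(F)(F)F)[C:3]1=[CH:1]CCC1>>C[N:5]1[N:9]=[C:7](C(F)(F)F)[C@@H:1]2CCC[C@:3]12C(=O)C(F)(F)F`.

The step drawn here, read from left to right, is a 1,3-dipolar cycloaddition of a nitrile imine to an alkene.

Let us take the left-hand molecule along its chain. A methyl group stands on N5, which carries the formal negative charge. N5 is joined to N9, which carries the formal positive charge, and N9 is triply bonded to C7, which bears a trifluoromethyl group. The right-hand molecule is a ring of five carbon atoms with one double bond, C1-C3. C1 bears a hydrogen and C3 bears a carbonyl group, whose carbon holds a second trifluoromethyl group; the other three ring atoms are methylene groups.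

Now we match the ends of the chain to the ends of the double bond. C7 meets C1 and N5 meets C3, so two bonds form, C7-C1 and N5-C3. The atoms N5, N9, C7, C1 and C3 close a new ring of five atoms, fused to the old ring along C1-C3. On the right of the arrow, C1-C3 drops to a single bond, and C7-N9, drawn triple on the left, is drawn double.

We need a common footing for the numbers on the board. Unless something else is named, an energy here is an electronic energy at B3LYP-D3(BJ)/def2-SVP in the gas phase and a barrier is counted from the complex of the two partners. By bond order is meant the Wiberg bond order in the IAO basis, by charge the IAO charge.

Where does the transition state lie? The transition state comes at 22% of the stretch of the path in which the bonds change. And how high does it stand? The calculation puts it at a 3.2 kcal/mol barrier at B3LYP-D3(BJ)/def2-SVP in the gas phase, in electronic energy, above the complex of the two partners, with a 6.3 kcal/mol barrier at ωB97M-V/def2-TZVP//B3LYP-D3(BJ)/def2-SVP in the gas phase, in electronic energy, above the complex of the two partners beside it. How far have the two forming bonds come there? The two forming bonds have made 17% of their change in bond order at the transition state, on average: by that measure (under 40% early, over 60% late) it is early; where it lies on the way, in per cent of the stretch, is another measure. In the optimised structure the reacting atoms form a ring of five, and the carbonyl group on C3 is s-trans, its oxygen on the side of its bond to C3 away from the double bond C1-C3.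

Now we put the pen on the atom pairs C7 with C1 and N5 with C3. 25% into the stretch of the path in which the bonds change, the electronic energy at B3LYP-D3(BJ)/def2-SVP in the gas phase stands at 3.1 kcal/mol above the complex of the two partners; C7-C1 is 2.24 Å long (bond order 0.29), N5-C3 is 2.62 Å long (0.12).

Do C7-C1 and N5-C3 change together or one after the other? Along the path C7-C1 changes before N5-C3. C7-C1 has made half of its change by 38% of the stretch of the path in which the bonds change, and N5-C3 has made half of its change by 65% of that stretch. Along the path the bonds change in one stage.

The board now takes C7-C1 and N5-C3 at a second point. 74% into the stretch of the path in which the bonds change, the electronic energy at B3LYP-D3(BJ)/def2-SVP in the gas phase stands at 24.6 kcal/mol below the complex of the two partners; C7-C1 is 1.59 Å long (bond order 0.92), N5-C3 is 2.07 Å long (0.56). The point at 74% of that stretch is not the path's end: its energy stands 31.6 kcal/mol above the minimum at the product end of the path. The calculation assigns the step a reaction energy of -56.2 kcal/mol at B3LYP-D3(BJ)/def2-SVP in the gas phase, in electronic energy, between the minima at the two ends of the path.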